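Take the groups around the reacting atoms in this drawing, one atom at a time: `C=[C:3]1[O:6][C:1](=O)[C@:4]1(C)c1ccco1>>C=[C:3]=[O:6].C[C:4](c1ccco1)=[C:1]=O`.

The step drawn here, read from left to right, is a [2+2] cycloreversion of a 4-alkylidene beta-lactone to two ketenes.

What sits on C4? You find a methyl group and a furan ring, joined through the furan carbon next to its oxygen, and C4 carries the drawing's stereo mark. What sits on C3? A methylene group, double-bonded outside the ring. And on C1? A carbonyl oxygen. The ring of the reactant has four members: three carbons and one oxygen.

Which bonds are gone on the right of the arrow? C4-C3 breaks, and C1-O6 breaks; these two stand opposite each other in the ring. Which bonds are new? No pair of atoms that was apart on the left is joined on the right. The two remaining ring bonds each gain a second bond instead. O6-C3 rises to a double bond, and C3 and O6 end up in the parent ketene `C=C=O`, with the former ring oxygen as its terminal oxygen. C4-C1 rises to a double bond, and these two atoms end up in the other ketene, `C[C:4](=[C:1]=O)c1ccco1`, whose oxygen is the former carbonyl oxygen. There C4 is drawn with no stereo mark.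

The class is one in which one molecule becomes two; a reaction energy here is the product side's energy less the reactant side's, taken between the separate, relaxed molecules of the two sides; the geometries, the harmonic frequencies and the energies all come from one level, B3LYP-D3(BJ)/def2-SVP in the gas phase. A correction of -4.8 kcal/mol leads from this step's reaction energy of 25.6 kcal/mol in electronic energy to 20.8 kcal/mol with zero-point energy. Splitting one molecule into two turns some vibrations into free motion; each vibration holds zero-point energy even at absolute zero, and the product side carries less of that energy. Whatever the class, over 8,144 computed steps in which one molecule becomes two, the largest with 24 non-hydrogen atoms, the median correction is -3.8 kcal/mol, four in five from -5.0 kcal/mol to -2.4 kcal/mol; a step of an unknown class can go by this: take 3.8 kcal/mol off its electronic reaction energy, give or take 1.4 kcal/mol. For the 54 steps counted in this class alone the correction has a median of -4.9 kcal/mol and spans -5.3 kcal/mol to -4.5 kcal/mol in four cases of five; this step's own correction lies inside that range. The class's rule gives a further step's reaction energy with zero-point energy as its electronic reaction energy less 4.9 kcal/mol, give or take 0.4 kcal/mol (how far that range reaches from its median); what the margin covers is the correction's spread, not the error of a reaction energy. Here the rule by the count of molecules yields 21.8 kcal/mol and the calculation 20.8 kcal/mol: a gap of 1.0 kcal/mol, inside that rule's margin of 1.4 kcal/mol. By the class's rule the estimate is 25.6 kcal/mol less 4.9 kcal/mol, or 20.7 kcal/mol: a gap of 0.1 kcal/mol to the computed 20.8 kcal/mol, inside that rule's margin of 0.4 kcal/mol; here the class's rule comes nearer.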